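How high is the barrier of the step below, and which number is meant when one speaks of the barrier? In the reaction `C[C:4]([CH3:9])=[C:5](C)[C:2](c1ccccc1F)=[O:6]>>C[C:4](=[CH2:9])/[C:5](C)=[C:2](/c1ccccc1F)[OH:6]`, the carbonyl carbon C2 bears the oxygen O6 and a fluorophenyl ring with its fluorine ortho to C2. Its neighbour C5 bears a methyl group and is double-bonded to C4. C4 bears a second methyl group and the methyl carbon C9, which holds H9. Comparing the two sides, H9 moves from C9 to O6: H9-C9 breaks and H9-O6 forms. C9-C4 rises to a double bond, C5-C2 rises to a double bond, C4-C5 drops to a single bond and C2-O6 drops to a single bond.

As drawn, from left to right, this step is a [1,5] sigmatropic shift of hydrogen from a methyl group, cis to the carbonyl group, to the oxygen of an enone or enal, giving a dienol.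

From the structures, the forecaster expected the hydrogen to have to leave a strong carbon-hydrogen bond on a methyl group that it mistakenly called unactivated; C9 is in fact activated, as the allylic γ carbon of the enone. The forecaster reasoned that the allylic position of C9 would be the only help. The forecaster concluded that the step should be thermally demanding. The forecaster argued that exchanging a carbon-oxygen double bond and a carbon-hydrogen bond for a carbon-carbon double bond and an oxygen-hydrogen bond would cost energy. It expected the extended conjugation of the dienol to recover only part of that cost. The forecaster concluded that the step should be endothermic.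

For the numbers, energies are given in electronic energy at ωB97M-V/def2-TZVP//B3LYP-D3(BJ)/def2-SVP in the gas phase and a barrier is counted from the reactant at its lowest located minimum, unless something else is named. The calculation finds a 30.9 kcal/mol barrier at ωB97M-V/def2-TZVP//B3LYP-D3(BJ)/def2-SVP in the gas phase, in electronic energy, above the reactant at its lowest located minimum. As for the height of the climb, the blind forecast of 32.0 kcal/mol for the barrier in electronic energy above the reactant at its lowest located minimum at ωB97M-V/def2-TZVP//B3LYP-D3(BJ)/def2-SVP in the gas phase was 1.1 kcal/mol too high, which counts as a hit.

This bare electronic figure is only the first kind of energy to consider. Zero-point energy is the vibrational energy that a molecule keeps even in its lowest vibrational state. With that term included, the count comes to a 28.1 kcal/mol barrier at ωB97M-V/def2-TZVP//B3LYP-D3(BJ)/def2-SVP in the gas phase, in electronic energy with zero-point energy, above the reactant at its lowest located minimum. Enthalpy brings a 27.4 kcal/mol barrier at ωB97M-V/def2-TZVP//B3LYP-D3(BJ)/def2-SVP in the gas phase, in enthalpy, above the reactant at its lowest located minimum. Free energy comes next, with a 29.3 kcal/mol barrier at ωB97M-V/def2-TZVP//B3LYP-D3(BJ)/def2-SVP in the gas phase, in free energy (harmonic, 1 atm), above the reactant at its lowest located minimum. The other standard state brings a 29.3 kcal/mol barrier at ωB97M-V/def2-TZVP//B3LYP-D3(BJ)/def2-SVP in the gas phase, in free energy (harmonic, 1 M), above the reactant at its lowest located minimum. The treatment of low modes gives a 29.0 kcal/mol barrier at ωB97M-V/def2-TZVP//B3LYP-D3(BJ)/def2-SVP in the gas phase, in free energy (low modes after Grimme, 1 atm), above the reactant at its lowest located minimum. Its partner in the other standard state is a 29.0 kcal/mol barrier at ωB97M-V/def2-TZVP//B3LYP-D3(BJ)/def2-SVP in the gas phase, in free energy (low modes after Grimme, 1 M), above the reactant at its lowest located minimum.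

What remains is the starting point of the count. The path itself begins at a minimum of its own, and the count from there gives a 30.7 kcal/mol barrier at ωB97M-V/def2-TZVP//B3LYP-D3(BJ)/def2-SVP in the gas phase, in electronic energy, above the minimum at the reactant end of the path.

The step leads to the dienol `C=C(C)/C(C)=C(\O)c1ccccc1F`. The step has a reaction energy of 10.7 kcal/mol at B3LYP-D3(BJ)/def2-SVP in the gas phase, in electronic energy, between the minima at the two ends of the path. The path also shows a reaction energy of 9.6 kcal/mol at ωB97M-V/def2-TZVP//B3LYP-D3(BJ)/def2-SVP in the gas phase, in electronic energy, between the minima at the two ends of the path. The calculation adds a reaction energy of 9.8 kcal/mol at ωB97M-V/def2-TZVP//B3LYP-D3(BJ)/def2-SVP in the gas phase, in electronic energy, between the reactant and the product, each at its lowest located minimum. The blind forecast of 9.0 kcal/mol for the reaction energy in electronic energy between the reactant and the product, each at its lowest located minimum at ωB97M-V/def2-TZVP//B3LYP-D3(BJ)/def2-SVP in the gas phase was 0.8 kcal/mol too low, which counts as a hit.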